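`C[C:5](=[O:7])/[CH:3]=[CH:2]\[O:1][C:9](=O)c1ccc(C#N)cc1>>C/[C:5]([O:7][C:9](=O)c1ccc(C#N)cc1)=[CH:3]/[CH:2]=[O:1]`

`C[C:5](=[O:7])/[CH:3]=[CH:2]\[O:1][CH:9]=O>>C/[C:5]([O:7][CH:9]=O)=[CH:3]/[CH:2]=[O:1]`

Taken from left to right as drawn, each of the two reactions is a 1,5-shift of an acyl group between the two oxygens of an enol ester of a 1,3-dicarbonyl compound.

Same in both members: a methyl group on C5, the chain O7, C5, C3, C2, O1, and an acyl carbon C9 that keeps its own carbonyl oxygen. Left-hand side of each reaction: an enol ester with a ketone at C5, where C9 is bonded to O1, the oxygen on C2. Right-hand side: an enol ester with an aldehyde at C2, where C9 is bonded to O7, the oxygen on C5. Bond changes, told once for both members: O7-C9 forms and O1-C9 breaks. C5-C3 rises to a double bond. C2-O1 rises to a double bond. O7-C5 drops to a single bond. C3-C2 drops to a single bond. The one changed group is the substituent on C9. In the 4-cyanophenyl member it is a benzene ring with a cyano group on the ring carbon opposite the one bonded to C9; in the hydrogen member it is a single hydrogen atom. On each side of both reactions this group sits directly on C9, an atom whose bonds change. In the 4-cyanophenyl member, the ring carbon bonded to C9 is next to that atom and the cyano group is further off.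

Two reaction energies within 1.0 kcal/mol of each other are too close to call; otherwise the more negative one is named as the lower; one definition serves both members: right-hand side less left-hand side, taken between the reactant and the product, each at its lowest located minimum; only the kind of energy changes; level and medium stay B3LYP-D3(BJ)/def2-SVP and the gas phase; the same structures, optimised at B3LYP-D3(BJ)/def2-SVP, are used for both kinds of energy, and the harmonic frequencies come from that level; in the free energies the temperature is 298.15 K and each molecule is an ideal gas at 1 atm. The reaction energies in electronic energy are 3.4 kcal/mol (the 4-cyanophenyl member) and 2.7 kcal/mol (the hydrogen member), 0.7 kcal/mol from each other: no lower member is named. In free energy the reaction energy of the 4-cyanophenyl member is 3.6 kcal/mol and that of the hydrogen member 2.3 kcal/mol; the hydrogen member's reaction energy is the lower of the two, by 1.3 kcal/mol. The difference, the hydrogen member's reaction energy less the 4-cyanophenyl member's, is what a formal exchange would cost or give: the hydrogen member's reaction forwards together with the 4-cyanophenyl member's backwards. As the kind of energy changes, the 4-cyanophenyl member's reaction energy shifts by +0.2 kcal/mol, the hydrogen member's by -0.4 kcal/mol; with its sign, the difference is -0.7 kcal/mol before and -1.3 kcal/mol after the change, 0.6 kcal/mol apart. In this class, where 294 pairs of 224 reactions are counted, a pair's difference changes by a median of 0.4 kcal/mol, against 0.4 kcal/mol for a reaction energy alone, both as sizes; in eight pairs out of ten the change is 0.8 kcal/mol or less; ranking is possible in electronic energy for 76 pairs: in free energy the ranking comes out the same in 54, opposite in none, too close to call in 22; this pair is one of the pairs counted for the class. On a further pair from this class, take the difference in free energy to be its value in electronic energy: within 0.8 kcal/mol of that value eight times out of ten; in 54 of the 76 ranked pairs the lower member stays the same; for a single reaction energy the median shift, 0.4 kcal/mol, is not above the 0.4 kcal/mol by which a difference changes; the accuracy of the harmonic treatment is not what these counts test. This pair's own difference changes by 0.6 kcal/mol between the two settings, within the rule's 0.8 kcal/mol; no ranking can be given in electronic energy; in free energy the hydrogen member is the lower.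

How often such an estimate holds was counted on some computed cases of the class; for further cases it may hold less often.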